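What could the forecaster see? The drawn structures, the list of changing bonds, and what was asked. It saw no length, no bond order, no energy. I begin where it began.

The reactant is `C[O:2][CH:1](O)[C:7](=O)[N:9](C)O`. The product is `C[O:2][C:7](=O)[CH:1](O)[N:9](C)O`. I read the labels. In the reactant C1 carries the methoxy oxygen O2 and a hydroxyl group, and C1 is bonded to C7. C7 is the carbonyl carbon, and it carries N9. N9 bears a methyl group and a hydroxyl group. In the product O2 sits on C7 and N9 sits on C1. So two groups have swapped places on neighbouring carbons.

I commit to the bonds. C1-O2 breaks. N9-C7 breaks. C7-O2 forms. C1-N9 forms. The reacting atoms C1, O2, C7 and N9 make a ring of four.

Now the forecast. The forecaster reasoned that the two sides should lie near each other in energy. It reasoned that what C7 gives up with the amide nitrogen would be partly returned by the ester oxygen. It thought the two arrangements at C1 should be of like stability. The forecaster pictured the breaking and the forming as symmetric. The forecaster concluded that the transition state would be central. It expected C1-O2 and C7-O2 to have the same length there, each stretched beyond a normal single bond.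

On the barrier the forecaster argued that a four-membered ring should cost much. It thought the lone pairs on oxygen and nitrogen could align only poorly with the carbons in so tight a ring. It reasoned that the carbonyl group at C7 would have to distort out of its plane to take up O2. The forecaster thought the two hydroxyl groups might soften the charge on the carbons, but it expected the basic penalty to remain.

That is the forecast. Next, the calculation.

Bond orders (Wiberg, IAO basis) and IAO charges are ours, at B3LYP-D3(BJ)/def2-SVP on the geometries of the RGD1 data set. The saddle point and the energies are that set's own: electronic energies at B3LYP-D3/TZVP in the gas phase, each side as the set optimised it. The set assigned the saddle point to this reaction with a trained classifier, and it reports no path followed from it at a DFT level.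

I look at the geometry of the four-membered ring. The calculation gives lengths of 2.31 Å for C1-N9 and 1.58 Å for C7-O2 and 2.16 Å for C1-O2 and 1.49 Å for N9-C7 at the transition state. I set the two oxygen bonds side by side: C7-O2 at the transition state, 1.58 Å, is shorter than C1-O2, 2.16 Å. For the bond orders of the two forming bonds: the bond order of C7-O2 at the transition state, 0.64, is larger than that of C1-N9, 0.17. For the two breaking bonds: the bond order of C1-O2 at the transition state, 0.22, is smaller than that of N9-C7, 0.88.

How far has each bond come? On the oxygen side: C1-O2 has made 79% of its change in bond order at the transition state, and C7-O2 has made 59% of its change in bond order. On the nitrogen side: N9-C7 has made 31% of its change in bond order, and C1-N9 has made 16% of its change in bond order. Over the whole ring: the four forming and breaking bonds have made 46% of their change in bond order on average.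

The charges come next. The calculation gives a charge of -0.46 e on O2 and a charge of 0.46 e on C7. It also gives a charge of 0.22 e on C1 and a charge of -0.08 e on N9.

Now the energies. The calculation gives a 70.8 kcal/mol barrier above the reactant. For the other direction it gives a reverse barrier of 72.6 kcal/mol above the product. Between the two sides it gives a reaction energy that comes to -1.7 kcal/mol.

I go through the verdicts one at a time. On the position of the saddle point: the blind forecast that the transition state would be central holds: the transition state is central. On the forming oxygen bond: the blind forecast of 1.95 Å for C7-O2 at the transition state came out 0.37 Å too long. On the breaking oxygen bond: the forecast of 1.95 Å for C1-O2 came out 0.21 Å too short. On the height: the blind forecast of 48.0 kcal/mol for the barrier came out 22.8 kcal/mol too low.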